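What happens to the atoms in this step, and how high is its barrier?

Start with the groups at the reacting atoms in the step as drawn, `CC(=O)N(C)[C:6](=[CH2:2])[N-:4][N+:3]#[C:9]c1ccccc1>>CC(=O)N(C)[C:6]1=[N:4][N:3]=[C:9](c2ccccc2)[CH2:2]1`. As drawn, from left to right, this step is a 1,5-electrocyclisation of an N-vinyl nitrile imine.

Take the left-hand side slowly, atom by atom along the chain. C2 is a methylene end: it bears two hydrogens and is double-bonded to C6. C6 carries the amide nitrogen, which in turn bears a methyl group and an acetyl group. C6 is also bonded to N4, the atom with the formal negative charge. N4 is bonded to N3, the atom with the formal positive charge, and N3 is triply bonded to C9. C9 stands at the other end of the chain and carries the phenyl group.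

So the reacting atoms form an open chain of five, with C2 and C9 as its two ends. Now compare the two sides of the arrow. The C9-C2 bond is the one new bond of the step. No bond breaks. Three bonds change their order as drawn: C6-C2 drops to a single bond, N4-C6 rises to a double bond, and C9-N3 goes from a triple bond to a double bond. The two nitrogens stay bonded to each other. No hydrogen changes its place, and no bond in the acetyl, methyl or phenyl groups changes, so reactant and product are isomers.

The product has a new five-membered ring of three carbons and two nitrogens, and its drawing holds no formal charges. The ring contains two carbon-nitrogen double bonds, one carbon of which carries the phenyl group and the other the amide nitrogen, and the methylene end is now a ring member with its two hydrogens.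

In this class one molecule passes through the saddle point; level, geometries and harmonic frequencies: B3LYP-D3(BJ)/def2-SVP; an ideal gas, 298.15 K, 1 atm; barriers count from the reactant at its lowest located minimum. From electronic to Gibbs free energy a barrier adds three changes: zero-point energy, thermal enthalpy, and entropy times minus the temperature. 16.9 kcal/mol in electronic energy, 17.5 kcal/mol in free energy: a correction of +0.6 kcal/mol. The entropy term alone comes to +1.6 kcal/mol: a single molecule keeps its translation and nearly all its rotation on the way to the saddle point. In the 99 reactions counted for this class the median correction is +0.7 kcal/mol, four in five from -0.1 kcal/mol to +1.2 kcal/mol; here it lies inside that range. For a further reaction of the class: its electronic barrier plus 0.7 kcal/mol, margin 0.8 kcal/mol: enough in at least four of five counted reactions. 16.9 kcal/mol plus 0.7 kcal/mol makes 17.6 kcal/mol; computed: 17.5 kcal/mol; the gap, 0.1 kcal/mol, lies inside the margin.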